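Exam question: which number is "the barrier" of the step below, and how does that number depend on the kind of energy quoted?

In `COC(=O)[CH:7]=[N+:1]=[N-:2]`, C7 carries one hydrogen and the methyl ester group and is bonded to N1; N1 bears a formal positive charge and N2 a formal negative charge. In `Clc1ccccc1C[C:8]#[CH:9]`, C9 is the terminal alkyne carbon and carries one hydrogen, while C8 carries a methylene group, which links it to a benzene ring with chlorine in the ortho position. The reaction as drawn is `COC(=O)[CH:7]=[N+:1]=[N-:2].Clc1ccccc1C[C:8]#[CH:9]>>COC(=O)[C@@H:7]1[N:1]=[N:2][CH:9]=[C:8]1Cc1ccccc1Cl`. Two bonds form, C7-C8 and N2-C9, and they close a five-membered ring of C7, N1, N2, C9 and C8. C7-N1 drops to a single bond, and C8-C9 is drawn triple on the left and double on the right. The step drawn here, read from left to right, is a 1,3-dipolar cycloaddition of a diazo compound to an alkyne.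

How high is the saddle point above the separated molecules? What happens to that figure when zero-point energy, enthalpy and free energy take the place of the bare electronic energy? What do the treatment of low modes and the choice of standard state do? Where does the path end?

For all that follows, the level is ωB97M-V/def2-TZVP//B3LYP-D3(BJ)/def2-SVP in the gas phase, the energies are given in electronic energy and a barrier is counted from the separated molecules, unless something else is named. The calculation finds a barrier of 18.6 kcal/mol in electronic energy above the separated molecules at ωB97M-V/def2-TZVP//B3LYP-D3(BJ)/def2-SVP in the gas phase. The zero-point term comes next, with a barrier of 19.9 kcal/mol in electronic energy with zero-point energy above the separated molecules at ωB97M-V/def2-TZVP//B3LYP-D3(BJ)/def2-SVP in the gas phase. At B3LYP-D3(BJ)/def2-SVP in the gas phase, electronic energy with zero-point energy in place of electronic energy raises the barrier, counted from the separated molecules, by 1.3 kcal/mol. Enthalpy gives a barrier of 19.4 kcal/mol in enthalpy above the separated molecules at ωB97M-V/def2-TZVP//B3LYP-D3(BJ)/def2-SVP in the gas phase. At B3LYP-D3(BJ)/def2-SVP in the gas phase, enthalpy in place of electronic energy moves the barrier, counted from the separated molecules, by 0.8 kcal/mol: the two values count as about the same.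

Free energy is the next kind, and here the answer is a barrier of 33.0 kcal/mol in free energy (harmonic, 1 atm) above the separated molecules at ωB97M-V/def2-TZVP//B3LYP-D3(BJ)/def2-SVP in the gas phase. At B3LYP-D3(BJ)/def2-SVP in the gas phase, free energy (harmonic, 1 atm) in place of electronic energy raises the barrier, counted from the separated molecules, by 14.4 kcal/mol. The treatment of the low modes is a further choice within free energy, and it yields a barrier of 34.2 kcal/mol in free energy (low modes after Grimme, 1 atm) above the separated molecules at ωB97M-V/def2-TZVP//B3LYP-D3(BJ)/def2-SVP in the gas phase. At B3LYP-D3(BJ)/def2-SVP in the gas phase, free energy (low modes after Grimme, 1 atm) in place of electronic energy raises the barrier, counted from the separated molecules, by 15.6 kcal/mol.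

There remains the standard state. For a dissolved species, the standard state is the fixed reference concentration, stated in moles per litre, at which its free energy is counted. On that reference, the harmonic treatment yields a barrier of 31.1 kcal/mol in free energy (harmonic, 1 M) above the separated molecules at ωB97M-V/def2-TZVP//B3LYP-D3(BJ)/def2-SVP in the gas phase. With the low modes treated after Grimme, the same reference yields a barrier of 32.3 kcal/mol in free energy (low modes after Grimme, 1 M) above the separated molecules at ωB97M-V/def2-TZVP//B3LYP-D3(BJ)/def2-SVP in the gas phase.

The path ends at the product `COC(=O)[C@@H]1N=NC=C1Cc1ccccc1Cl`. The step shows a -39.2 kcal/mol reaction energy in electronic energy between the minima at the two ends of the path at B3LYP-D3(BJ)/def2-SVP in the gas phase. The step has a -43.0 kcal/mol reaction energy in electronic energy between the minima at the two ends of the path at ωB97M-V/def2-TZVP//B3LYP-D3(BJ)/def2-SVP in the gas phase.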